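The problem as it is set: the reaction is `C[O:1][C:7](N)(O)[O:4][CH2:9]N>>N[C:7](O)=[O:4].C[O:1][CH2:9]N`, in which one molecule gives two. How high is the barrier, and where between reactant and products does the transition state stand? The convention for the answer: barriers are counted from the reactant as the data set optimised it on its own; unless something else is named they are given in electronic energy, in the gas phase, at B3LYP-D3/TZVP. The energies are the RGD1 data set's own, at B3LYP-D3/TZVP; the set assigned the saddle point to this reaction with a trained classifier and reports no path followed from it at a DFT level; bond orders and charges are ours, at B3LYP-D3(BJ)/def2-SVP on the data set's geometries.

What has to be known before any energy can be named? The bonds. In the reactant `C[O:1][C:7](N)(O)[O:4][CH2:9]N` the carbon C7 holds four groups: an amino group, a hydroxyl group, the methoxy oxygen O1, and the oxygen O4. O4 is bonded in turn to the methylene carbon C9, and C9 bears an amino group of its own. In the products, O1 sits on C9 in `C[O:1][CH2:9]N`, and C7 keeps O4 in `N[C:7](O)=[O:4]`. So C9-O1 forms, C9-O4 breaks and O1-C7 breaks, while C7-O4 rises to a double bond. The four atoms C9, O4, C7 and O1 make up a ring of four at the transition state.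

What would decide the height of such a barrier? The forecaster reasoned that the nitrogen on C9 could lend its lone pair as C9-O4 stretches, so that the shifting fragment would look like an iminium cation. It reasoned that the negative charge would be shared over the fragment around C7. Such a separation of charge was expected to make the four-centre shift cheaper, but the forecaster held that in the gas phase nothing would steady that charge. For this case the calculation gives a 45.0 kcal/mol barrier in electronic energy at B3LYP-D3/TZVP in the gas phase (above the reactant as the data set optimised it on its own). On the height, then: the blind forecast of 33.0 kcal/mol for the barrier in electronic energy at B3LYP-D3/TZVP in the gas phase (above the reactant as the data set optimised it on its own) came out 12.0 kcal/mol too low.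

Is the other direction any cheaper? The calculation gives a reverse barrier of 46.9 kcal/mol in electronic energy at B3LYP-D3/TZVP in the gas phase (above the separate products, each as the data set optimised it on its own). The two sides of the reaction are set apart by a reaction energy of -1.9 kcal/mol in electronic energy at B3LYP-D3/TZVP in the gas phase (between the molecules of the two sides, each as the data set optimised it on its own).

How far apart are the reacting atoms at the saddle point? The forecaster expected bond breaking to run ahead of bond making around C9, because the cation-like carbon should be well stabilised. It guessed that C9-O4 would be the longer of the two breaking bonds, and that O1-C7 would be stretched to a lesser degree as the carbonyl group develops. The geometry of the calculation shows C9-O1 at 2.42 Å and C9-O4 at 2.40 Å and O1-C7 at 1.54 Å at the transition state. For the bond from C9 to its old oxygen, the forecast of 2.05 Å for C9-O4 came out 0.35 Å too short. For the bond that holds the methoxy oxygen, the forecast of 1.88 Å for O1-C7 came out 0.34 Å too long.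

Lengths alone do not say how much of each bond is left, and a measure is needed: by bond order is meant the Wiberg bond order in the IAO basis, by charge the IAO charge, at B3LYP-D3(BJ)/def2-SVP on the data set's geometries. By that measure the calculation finds C9-O4 with a bond order of 0.18 at the transition state and O1-C7 with a bond order of 0.72. The incoming contact appears as C9-O1 with a bond order of 0.13, and the growing carbonyl bond as C7-O4 with a bond order of 1.31. Does charge gather where the forecaster pictured it? The calculation places a charge of -0.68 e on O4 and a charge of 0.04 e on C9.

What share of its change has each bond made? On the two breaking bonds: C9-O4 stands at 79% of its change in bond order, and O1-C7 stands at 23% of its change in bond order. On the forming bond: C9-O1 stands at 14% of its change in bond order. Over the whole set, on average the three forming and breaking bonds stand at 39% of their change in bond order.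

The answer: a barrier of 45.0 kcal/mol in electronic energy at B3LYP-D3/TZVP in the gas phase (above the reactant as the data set optimised it on its own); an early transition state.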